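`CN(C)[C:5](=[S:4])[O:2][CH2:1]/[CH:3]=[CH:7]/c1ccccc1`

Start with the ring of six atoms in which the bonds change, and go round it with me: C1, C3, C7, S4, C5, O2, and back to C1. Here is the reaction as drawn: `CN(C)[C:5](=[S:4])[O:2][CH2:1]/[CH:3]=[CH:7]/c1ccccc1>>CN(C)[C:5]([S:4][C@H:7](c1ccccc1)[CH:3]=[CH2:1])=[O:2]`. The step drawn here, read from left to right, is a [3,3] rearrangement of an O-allylic thiono compound to the S-allylic thiolo compound, drawn as one step.

Read the left side with care. O2 joins C1 to C5, S4 is doubly bonded to C5, and C5 also carries the dimethylamino group. C3 and C7 share a double bond, and C7 carries the phenyl ring. On the right side, S4 is bound to C7, which keeps its phenyl ring, and the double bond now lies between C1 and C3.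

So what has to happen? S4-C7 forms and O2-C1 breaks. In the same step, as drawn, C5-O2 rises to a double bond, S4-C5 drops to a single bond, C1-C3 rises to a double bond, and C3-C7 drops to a single bond. Two things stay open for you: where the transition state lies on the path, and how the changes of the two bonds are timed.

You need two conventions now. By bond order is meant the Wiberg bond order in the IAO basis, by charge the IAO charge. Unless something else is named, an energy here is an electronic energy at B3LYP-D3(BJ)/def2-SVP in the gas phase and a barrier is counted from the minimum at the reactant end of the path.

Now watch S4-C7 and O2-C1. In the calculation, 24% into the stretch of the path in which the bonds change, the electronic energy at B3LYP-D3(BJ)/def2-SVP in the gas phase stands at 26.0 kcal/mol above the minimum at the reactant end of the path; S4-C7 is 2.70 Å long (bond order 0.19), O2-C1 is 1.86 Å long (0.49).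

How high is the top of the path? The calculation gives a 26.4 kcal/mol barrier above the minimum at the reactant end of the path, in electronic energy at B3LYP-D3(BJ)/def2-SVP in the gas phase. Beside it stands a 32.2 kcal/mol barrier above the minimum at the reactant end of the path, in electronic energy at ωB97M-V/def2-TZVP//B3LYP-D3(BJ)/def2-SVP in the gas phase.

Where does the transition state lie? The transition state is reached at 30% of the stretch of the path in which the bonds change. Is that early or late? Early or late is judged here by the bond orders: on average the two forming and breaking bonds have come 42% of their way at the transition state (early under 40%, late over 60%), which makes it central; the place on the way, in per cent of the stretch, is a second measure. At this saddle point, the ring of six atoms has the shape of a chair.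

Which of the two bonds stands further along there? At the transition state, O2-C1 is further along than S4-C7. Do O2-C1 and S4-C7 change together or one after the other? Along the path O2-C1 changes before S4-C7. At what point has each made half of its change? O2-C1 has made half of its change by 26% of the stretch of the path in which the bonds change, and S4-C7 has made half of its change by 51% of that stretch. On this profile, the path runs in one stage.

Return now to S4-C7 and O2-C1 once more. Here the calculation has it that 100% into the stretch of the path in which the bonds change, the electronic energy at B3LYP-D3(BJ)/def2-SVP in the gas phase stands at 8.7 kcal/mol above the minimum at the reactant end of the path; S4-C7 is 1.99 Å long (bond order 0.86), O2-C1 is 2.66 Å long (0.01).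

From the point at 100% of that stretch the energy has 14.3 kcal/mol yet to fall to the minimum at the product end of the path. For the whole step, the calculation gives a reaction energy that comes to -5.6 kcal/mol between the minima at the two ends of the path, in electronic energy at B3LYP-D3(BJ)/def2-SVP in the gas phase.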